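Note for later me, on one azide step. The forecaster could see the structures, the bonds that change, the level and the medium, and nothing more: none of the numbers of the calculation. So begin where it began, with the reaction as drawn: `C[Si](C)(C)C[N:6]=[N+:5]=[N-:9].CO[CH:2]=[CH2:1]>>CO[C@H:2]1[N:6](C[Si](C)(C)C)[N:5]=[N:9][CH2:1]1`.

The step drawn here, read from left to right, is a 1,3-dipolar cycloaddition of an azide to an alkene.

Partner A is `C[Si](C)(C)C[N:6]=[N+:5]=[N-:9]`, which bears N5, N6 and N9, and partner B is `[CH2:1]=[CH:2]OC`, which bears C1 and C2. Reading the drawing: N6 carries the trimethylsilylmethyl group, C2 carries the methoxy group, and C1 is the bare methylene end of the alkene. Two bonds form, N6-C2 and N9-C1. C2-C1 drops to a single bond, and so does N6-N5. The drawn product holds a five-membered ring.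

Now the reasoning from the structures alone. The forecaster reasoned that the methoxy group would raise the highest occupied orbital of partner B and put its largest coefficient on C1. It reasoned that the lowest unoccupied orbital of partner A would be largest on N9. It expected N9-C1 to be the shorter forming bond and N6-C2 the longer one. The forecaster judged that an alkyl azide would be a sluggish dipole and that a methoxy group would speed it up only moderately. It expected dispersion from the silyl group to pull the barrier down somewhat. The forecaster pictured both forming bonds at the saddle point as contracted from van der Waals contact, and it concluded that the transition state would be central.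

Over to the calculation. The path has a single stage. The two new bonds come next, one at a time. The optimised saddle point has an N6-C2 distance of 2.19 Å at the transition state. The forecast of 2.40 Å for N6-C2 proved 0.21 Å too long. The partner bond in the same structure shows an N9-C1 distance of 2.14 Å. The forecast of 2.15 Å for N9-C1 proved 0.01 Å too long, which counts as a hit. The finished ring carries an N6-C2 distance of 1.46 Å at the product end of the path and an N9-C1 distance of 1.48 Å.

How much of each new bond exists at the saddle point? By bond order is meant the Wiberg bond order in the IAO basis, by charge the IAO charge, at B3LYP-D3(BJ)/def2-SVP. The forming pair shows an N6-C2 bond order of 0.28 at the transition state and an N9-C1 bond order of 0.38. The bonds already present in the partners stand at an N6-N5 bond order of 1.43, a C2-C1 bond order of 1.49 and an N5-N9 bond order of 2.04. Between the two molecules, partner A has taken up 0.10 e of charge at the transition state, and partner B has given up 0.10 e of charge at the transition state. Put as a share of the whole change, N6-C2 stands at 29% of its change in bond order at the transition state, and N9-C1 stands at 38% of its change in bond order. The two forming bonds have made 33% of their change in bond order on average. The blind forecast that the transition state would be central does not hold: the transition state is early.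

Energies now. What follows is electronic energy at B3LYP-D3(BJ)/def2-TZVP on geometries from B3LYP-D3(BJ)/def2-SVP in the gas phase, with each barrier counted from the separated molecules, wherever nothing else is named. Where does the step end up? The two sides differ by a reaction energy that comes to -23.3 kcal/mol between the separate, relaxed molecules of the two sides, in electronic energy at B3LYP-D3(BJ)/def2-TZVP//B3LYP-D3(BJ)/def2-SVP in the gas phase. For the frontier orbitals, the gap from the HOMO of partner A to the LUMO of partner B at B3LYP-D3(BJ)/def2-SVP, 7.4 eV, is larger than the gap from the HOMO of partner B to the LUMO of partner A at B3LYP-D3(BJ)/def2-SVP, 5.7 eV. The saddle point can be taken apart partner by partner: the 23.5 kcal/mol of electronic energy to distort partner A, the 6.3 kcal/mol of electronic energy to distort partner B and the electronic interaction energy of -16.2 kcal/mol between them add up to the barrier of 13.6 kcal/mol in electronic energy above the separated molecules at B3LYP-D3(BJ)/def2-SVP in the gas phase. How high is the climb, then? With the saddle point and the minima on both sides kept as optimised at B3LYP-D3(BJ)/def2-SVP, the barrier in electronic energy above the separated molecules in the gas phase comes to 13.6 kcal/mol at B3LYP-D3(BJ)/def2-SVP, 12.3 kcal/mol at B3LYP-D3(BJ)/6-31G(d), 19.2 kcal/mol at ωB97X-D/6-311+G(d,p), 17.8 kcal/mol at ωB97X-D/def2-SVP and 17.8 kcal/mol at B3LYP-D3(BJ)/def2-TZVP. The blind forecast of 18.5 kcal/mol for the barrier in electronic energy above the separated molecules at B3LYP-D3(BJ)/def2-TZVP//B3LYP-D3(BJ)/def2-SVP in the gas phase proved 0.7 kcal/mol too high, which counts as a hit. With the geometries unchanged, a better level, ωB97M-V/def2-TZVP, gives this step a barrier of 20.0 kcal/mol and a reaction energy of -34.0 kcal/mol.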